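Student: If somebody looks only at the drawn structures of this fragmentation, how high a barrier and what kind of transition state do they arrive at, and how does that compare with the calculation?

Tutor: Let us begin with what the forecaster could see. It had the reactant `C=C[C:6](=[CH2:8])[NH:1][CH:3](C=C)[NH2:4]`, the two products `[H]/[N:1]=[C:6](/C=C)[CH3:8]` and `[H]/[N:4]=[CH:3]/C=C`, and the list of bonds that change. It had no energy, no length and no bond order from any calculation. The structures themselves tell a good deal. N1 links C6 and C3. C6 carries the terminal methylene carbon C8, and C3 carries the amino nitrogen N4 with its hydrogen H4. C8-H4 forms, H4-N4 breaks, and N1-C3 breaks. The molecule thereby falls apart into two imines, each bearing a vinyl group. The reacting atoms H4, N4, C3, N1, C6 and C8 form a ring of six atoms at the transition state.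

From there the forecaster reasoned toward a barrier. It reasoned that the vinyl group next to each imine would make the products less costly and should pull the barrier below that of an all-carbon analogue. It thought that a hydrogen leaving nitrogen would be somewhat protic, and that C8 would be ready to accept it. It also expected the vinyl group on C6 to take away some of that readiness. For the geometry, the forecaster pictured the hydrogen roughly midway, with its old bond to N4 stretched and its new bond to C8 still long. The forecaster judged that bond making and bond breaking would be in balance, so that the transition state should be central.

Now to the calculation, starting with the geometry around the moving hydrogen. The old bond starts as H4-N4 measuring 1.02 Å at the reactant end of the path, and the optimised saddle point has H4-N4 measuring 1.18 Å at the transition state. The forecast of 1.25 Å for H4-N4 is 0.07 Å longer than the calculated value and counts as a hit. The new bond appears there as C8-H4 measuring 1.58 Å, on its way to C8-H4 measuring 1.10 Å at the product end of the path. On this distance, the blind forecast of 1.45 Å for C8-H4 at the transition state is 0.13 Å shorter than the calculated value and counts as a hit. The bond between the two halves of the molecule goes from N1-C3 measuring 1.48 Å at the reactant end of the path to N1-C3 measuring 2.50 Å at the transition state.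

For the energy we need a convention: barriers are counted from the minimum at the reactant end of the path; unless something else is named they are given in electronic energy, in the gas phase, at ωB97M-V/def2-TZVP//B3LYP-D3(BJ)/def2-SVP. With that settled, the climb comes out as a barrier of 43.5 kcal/mol in electronic energy above the minimum at the reactant end of the path at ωB97M-V/def2-TZVP//B3LYP-D3(BJ)/def2-SVP in the gas phase. As to the height, the blind forecast of 33.0 kcal/mol for the barrier in electronic energy above the minimum at the reactant end of the path at ωB97M-V/def2-TZVP//B3LYP-D3(BJ)/def2-SVP in the gas phase lies 10.5 kcal/mol under the calculated value.

What remains is how far each bond has come at the saddle point. A word on definitions: the bond orders are of Wiberg's kind, in the IAO basis and the charges are IAO charges, at B3LYP-D3(BJ)/def2-SVP. For the two bonds to hydrogen, H4-N4 has covered 36% of the way to its product bond order at the transition state, and C8-H4 has covered 32% of the way to its product bond order. For the bond that holds the fragments, N1-C3 has covered 81% of the way to its product bond order. Bond breaking, chiefly that of N1-C3, thus runs ahead of bond making, whereas the forecaster had expected the two to be in balance. Over all of them, the three forming and breaking bonds have made 50% of their change in bond order on average. Concerning the place of the saddle point along the path, the blind forecast that the transition state would be central holds: this is a central transition state.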